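The forecaster pictured a ring the moment it saw these two structures. Here is the whole step on the board, labels and all: `C1CO[B:1]([CH2:6][CH:7]=[CH2:5])O1.c1coc([CH:2]=[O:8])n1>>c1coc([C@H:2]([CH2:5][CH:7]=[CH2:6])[O:8][B:1]2OCCO2)n1`. The step drawn here, read from left to right, is an allylboration of an aldehyde. Partner A is `[CH2:5]=[CH:7][CH2:6][B:1]1OCCO1`, which bears B1, C5, C6 and C7, and partner B is `[O:8]=[CH:2]c1ncco1`, which bears C2 and O8.

Read the drawing with me now. In partner A, boron B1 stands in a five-membered ring with two oxygens and carries a three-carbon chain: C6 on boron, then C7, then the terminal carbon C5, with the double bond between C7 and C5. In partner B, the aldehyde carbon C2 is attached to a five-membered oxazole ring, and O8 is its oxygen. Which bonds change? C5-C2 forms, B1-O8 forms and C6-B1 breaks. C5-C7 drops to a single bond, C7-C6 rises to a double bond and O8-C2 drops to a single bond. Trace the atoms B1, O8, C2, C5, C7 and C6 with your finger and you come back to where you began: a closed ring of six atoms.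

How high should the barrier be? The forecaster reasoned that the two oxygens on boron would donate into its empty orbital. It thought that this would slow the coordination of O8 to B1. The forecaster argued that the oxazole ring would withdraw electrons and make C2 more electrophilic than in a simple alkyl aldehyde. That should lower the cost of forming C5-C2. The forecaster inferred its number for the barrier from this balance of a deactivated boron against an activated aldehyde, counted from the weakly bound complex of the two partners.

And what should the saddle point look like? The forecaster expected boron-oxygen coordination to lead. B1 and O8 should already stand close together at the saddle point. C5 and C2 should still be well separated. The forecaster pictured the three-carbon chain roughly midway between its two bonding modes. With one forming bond advanced and the other behind, the transition state should be central overall.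

Now for the energies. The level is ωB97M-V/def2-TZVP//B3LYP-D3(BJ)/def2-SVP in the gas phase and the energies are given in electronic energy, unless something else is named; a barrier is counted from the complex of the two partners. How high is the climb to the saddle point? With the saddle point and the minima on both sides kept as optimised at B3LYP-D3(BJ)/def2-SVP, the barrier in electronic energy above the complex of the two partners in the gas phase comes to 8.2 kcal/mol at B3LYP-D3(BJ)/def2-SVP, 10.8 kcal/mol at B3LYP-D3(BJ)/def2-TZVP, 4.5 kcal/mol at PBE0-D3(BJ)/def2-SVP, 13.4 kcal/mol at ωB97X-D/def2-TZVP and 11.5 kcal/mol at ωB97M-V/def2-TZVP. The blind forecast of 13.5 kcal/mol for the barrier in electronic energy above the complex of the two partners at ωB97M-V/def2-TZVP//B3LYP-D3(BJ)/def2-SVP in the gas phase came out 2.0 kcal/mol too high, which counts as a hit. The step as a whole comes with a -35.3 kcal/mol reaction energy in electronic energy between the minima at the two ends of the path at ωB97M-V/def2-TZVP//B3LYP-D3(BJ)/def2-SVP in the gas phase.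

What does it cost to bring each partner into its saddle-point shape? The electronic distortion energy of partner A at B3LYP-D3(BJ)/def2-SVP in the gas phase, 37.5 kcal/mol, is larger than that of partner B, 8.5 kcal/mol. Set against those costs stands an electronic interaction energy of -47.8 kcal/mol between the two distorted partners at the transition state at B3LYP-D3(BJ)/def2-SVP in the gas phase.

Now take the bonds one at a time, and give yourself a yardstick for each. For the new carbon-carbon bond, the finished structure offers C5-C2 measuring 1.54 Å at the product end of the path. The optimised saddle point has C5-C2 measuring 2.27 Å at the transition state. The forecast of 2.25 Å for C5-C2 came out 0.02 Å too short, which counts as a hit. For boron and oxygen, the finished bond gives B1-O8 measuring 1.35 Å at the product end of the path. The saddle point has B1-O8 measuring 1.54 Å at the transition state. The forecast of 1.65 Å for B1-O8 came out 0.11 Å too long, which counts as a hit. What about the bond that breaks? The calculation starts from C6-B1 measuring 1.58 Å at the reactant end of the path and arrives at C6-B1 measuring 1.73 Å at the transition state. The six reacting atoms form a chair at this point of the path.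

Lengths are one scale, and electrons give you another. Charges are IAO charges and bond orders are Wiberg bond orders in the IAO basis, at B3LYP-D3(BJ)/def2-SVP. Has charge crossed from one partner to the other? Partner A has taken up 0.05 e of charge at the transition state, and partner B has given up 0.05 e of charge at the transition state.

How far has each changing bond come? Begin with the saddle point itself, which shows a bond order of 0.31 for C5-C2 at the transition state, a bond order of 0.70 for B1-O8 and a bond order of 0.67 for C6-B1. Along the three-carbon chain you read a bond order of 1.57 for C5-C7 and a bond order of 1.22 for C7-C6, and the aldehyde group shows a bond order of 1.39 for O8-C2. These bond orders put the chain on the reactant side of the midway state that the forecaster pictured. Scale those against each bond's whole change. C5-C2 stands at 31% of its change in bond order, and B1-O8 stands at 61% of its change in bond order. C6-B1 stands at 30% of its change in bond order. At the transition state, B1-O8 is further along than C5-C2, and along the path B1-O8 changes before C6-B1. Along the path the bonds change in one stage. The three forming and breaking bonds have made 41% of their change in bond order on average at the transition state. Where does that place the saddle point on the path? The blind forecast that the transition state would be central holds: the saddle point is central.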